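The reactant `C1=N[C@H:8]2C[C@H:6]2[O:9]1` is a bicycle: a three-membered carbon ring shares its C6-C8 edge with a five-membered ring. C6 carries the hydrogen H6 and is bonded to the ring oxygen O9. C8 carries a hydrogen of its own and is bonded to the ring nitrogen. The third carbon of the small ring is a methylene group joined to both C6 and C8.

What has to happen to reach the product `[C-]1=[O+]C=NCC1`? The labelled reaction is `C1=N[C@H:8]2C[C@H:6]2[O:9]1>>C1=N[CH2:8]C[C-:6]=[O+:9]1`. C6-C8 breaks, and so the two fused rings open into a single six-membered ring. C6-H6 breaks and C8-H6 forms, which moves the hydrogen from one carbon to its neighbour. The three reacting atoms C6, C8 and H6 make up a ring of three atoms at the transition state. In the product C6 has only two neighbours and is drawn with a negative formal charge, next to a positively charged O9.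

What would one expect from the structures alone? The forecaster reasoned that the product has a divalent carbon made tolerable by the lone pair of the neighbouring oxygen. It reasoned that the reverse step would be an insertion of that carbon into the bond between C8 and H6 and would need little activation. The forward barrier should then be the cost of reaching the product plus that small remainder. The forecaster judged C6-C8 to be the weakest link and expected it to lengthen before H6 swings across to C8. Since the step was thought to be costly in energy, the transition state should look like the product. The forecaster concluded that cleavage followed by migration would give the path two distinct stages.

Two conventions come ahead of the numbers. In what follows, barriers are counted from the minimum at the reactant end of the path; unless something else is named they are given in electronic energy, in the gas phase, at B3LYP-D3(BJ)/def2-SVP. And by bond order is meant the Wiberg bond order in the IAO basis.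

Where do the three atoms stand in the middle of the stretch? The thing to look at is the position of H6 between its two carbons and the length of the ring bond beside it. The calculation gives a point where, 49% into the stretch of the path in which the bonds change, the electronic energy at B3LYP-D3(BJ)/def2-SVP in the gas phase stands at 53.8 kcal/mol above the minimum at the reactant end of the path; C8-H6 is 1.56 Å long (bond order 0.19), C6-H6 is 1.22 Å long (0.74), C6-C8 is 1.95 Å long (0.55).

Where does the top lie? According to the calculation, the transition state comes at 63% of the stretch of the path in which the bonds change. On its position: the blind forecast that the transition state would be late holds: judged by how far the bond changes have come, the transition state is late.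

How high is it? The calculation gives a barrier of 62.6 kcal/mol in electronic energy above the minimum at the reactant end of the path at B3LYP-D3(BJ)/def2-SVP in the gas phase. Beside it stands a barrier of 61.7 kcal/mol in electronic energy above the minimum at the reactant end of the path at ωB97M-V/def2-TZVP//B3LYP-D3(BJ)/def2-SVP in the gas phase. On the height: the blind forecast of 52.0 kcal/mol for the barrier in electronic energy above the minimum at the reactant end of the path at B3LYP-D3(BJ)/def2-SVP in the gas phase came out 10.6 kcal/mol too low.

Do the bonds change one after the other? On the sequence: the blind forecast that C6-C8 would change before C8-H6 along the path has the numbers leaning in its favour: they put C6-C8 ahead, though not by enough on every measure for a firm call. On the shape of the path: the forecast that the path would run in two stages does not hold: along the path the bonds change in one stage.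

What remains of the old bonds near the product end? Here the question is how the former H6 sits on C8 and what separates C6 from its two former partners. In the calculation, 97% into the stretch of the path in which the bonds change, the electronic energy at B3LYP-D3(BJ)/def2-SVP in the gas phase stands at 51.2 kcal/mol above the minimum at the reactant end of the path; C8-H6 is 1.12 Å long (bond order 0.88), C6-H6 is 2.13 Å long (0.05), C6-C8 is 2.19 Å long (0.10).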